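Student: Which bonds have to be made and broken in `N#Cc1cccc([C@H:9]2[CH:4]=[C:6](C(F)(F)F)[O:3]2)c1>>N#Cc1cccc(/[CH:9]=[CH:4]/[C:6](C(F)(F)F)=[O:3])c1`?

Tutor: O3-C9 breaks; O3-C6 rises to a double bond, C4-C9 rises to a double bond, and C6-C4 drops to a single bond. As drawn, from left to right, this step is a four-electron ring opening of a 2H-oxete. The reactant on the left is a four-membered ring of three carbons and one oxygen, with one double bond between two of the carbons. In that ring O3 is the oxygen, C6 and C4 are the doubly bonded carbons, and C9 is the saturated carbon, drawn as a stereocentre. C9 carries a hydrogen and an aryl group: a benzene ring with a cyano group meta to the point of attachment. C6 carries a trifluoromethyl group, and C4 carries a hydrogen. The product on the right is an open-chain ketone, with O3 as the carbonyl oxygen on C6. Its carbon-carbon double bond between C9 and C4 is drawn E, with the aryl group and C6 on opposite sides of it. C9 is a doubly bonded carbon there, and the stereocentre of the reactant has no counterpart. Reactant and product are isomers, one molecule on each side of the arrow.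

Throughout this class one molecule becomes another; energies, geometries and harmonic frequencies alike come from B3LYP-D3(BJ)/def2-SVP, gas phase; the two reaction energies told here are taken between the reactant and the product, each at its lowest located minimum, as the product side's energy less the reactant side's. This step's reaction energy: -32.1 kcal/mol in electronic energy, -32.4 kcal/mol with zero-point energy; the correction is -0.3 kcal/mol. Every vibration keeps some energy even at absolute zero, its zero-point energy; as many molecules leave as entered, and what changes is how stiff the vibrations are. Over 14,077 computed steps of every class in which one molecule becomes another (up to 26 non-hydrogen atoms), 0.0 kcal/mol is the median correction, and from -0.9 kcal/mol to +1.8 kcal/mol lie four in five; where no class is known, nothing is added to the electronic reaction energy; keep a margin of 1.8 kcal/mol. In this class by itself 319 steps are counted: a median correction of -0.5 kcal/mol, with four in five from -0.9 kcal/mol to -0.2 kcal/mol; the step told here stands inside that range. For a further step of the class: take 0.5 kcal/mol off its electronic reaction energy to obtain the one with zero-point energy; margin 0.4 kcal/mol, that range's farthest reach from its median; such a margin covers the correction alone and says nothing of how accurate either reaction energy is. Here the rule by the count of molecules leaves -32.1 kcal/mol as it stands, and the calculation gives -32.4 kcal/mol: a gap of 0.3 kcal/mol, inside that rule's margin of 1.8 kcal/mol. The class's rule on this step: -32.1 kcal/mol less 0.5 kcal/mol gives -32.6 kcal/mol, 0.2 kcal/mol from the computed -32.4 kcal/mol, inside the class's margin of 0.4 kcal/mol; the nearer estimate is the class's.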